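`[CH:6]#[N+:9][NH-:3].C/[CH:7]=[CH:1]/C`

Five atoms make up the ring in which the bonds change at the saddle point: C6, N9 and N3 from `[CH:6]#[N+:9][NH-:3]`, and C7 and C1 from `C/[CH:7]=[CH:1]/C`. The three-atom partner carries a formal positive charge on N9 and a formal negative charge on N3; the alkene carries one methyl group on each of its two reacting carbons. As drawn, two bonds form, C6-C7 and N3-C1, and they tie the ends of the three-atom chain to the two alkene carbons. In the same step C6-N9 drops to a double bond and C7-C1 drops to a single bond. The product `C[C@@H:7]1[CH:6]=[N:9][NH:3][C@H:1]1C` holds these atoms in one ring, with both methyl groups on adjacent saturated carbons and no formal charges left.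

The saddle point and the minima on both sides were optimised at B3LYP-D3(BJ)/def2-SVP, and every other level discussed below is a single point on those structures. As to conventions, the level is B3LYP-D3(BJ)/def2-SVP in the gas phase and the energies are given in electronic energy, unless something else is named; a barrier is counted from the separated molecules.

What this case can show is limited to one matter. How many kilocalories per mole lie between the barrier at the level of the optimisation and the barrier at each of the two other levels? And what does each level then give for the reaction energy?

The shifts come before the absolute values. For one of the two single-point levels, set against B3LYP-D3(BJ)/def2-SVP, M06-2X/6-31G(d)//B3LYP-D3(BJ)/def2-SVP raises the barrier, counted from the separated molecules, by 1.5 kcal/mol, both in electronic energy in the gas phase. For the other, set against B3LYP-D3(BJ)/def2-SVP, ωB97X-D/def2-SVP//B3LYP-D3(BJ)/def2-SVP raises the barrier, counted from the separated molecules, by 2.8 kcal/mol, both in electronic energy in the gas phase.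

The barriers themselves are taken in the same sequence of levels: the barrier in electronic energy above the separated molecules in the gas phase, always with the saddle point and the minima on both sides as optimised at B3LYP-D3(BJ)/def2-SVP, comes to 6.6 kcal/mol at B3LYP-D3(BJ)/def2-SVP, 8.1 kcal/mol at M06-2X/6-31G(d) and 9.4 kcal/mol at ωB97X-D/def2-SVP.

The reaction energies are a separate matter. At the level of the optimisation the calculation finds a -62.3 kcal/mol reaction energy in electronic energy between the separate, relaxed molecules of the two sides at B3LYP-D3(BJ)/def2-SVP in the gas phase. The corresponding single point yields a -71.7 kcal/mol reaction energy in electronic energy between the separate, relaxed molecules of the two sides at M06-2X/6-31G(d)//B3LYP-D3(BJ)/def2-SVP in the gas phase. The remaining value is a -71.2 kcal/mol reaction energy in electronic energy between the separate, relaxed molecules of the two sides at ωB97X-D/def2-SVP//B3LYP-D3(BJ)/def2-SVP in the gas phase. Outside that comparison, ωB97M-V/def2-TZVP, which benchmarks usually find more accurate, gives this step a reaction energy of -67.7 kcal/mol on the same geometries.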